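Student: When these two molecules join into a ring, how far have the two new bonds come at the saddle point, and how high is the climb?

Tutor: Start with the drawing. The whole step is `C/[N+:4]([CH2-:9])=[CH:1]\C#N.COC[CH:2]=[CH2:6]>>COC[C@@H:2]1[CH2:9][N:4](C)[C@@H:1](C#N)[CH2:6]1`. To name the players, partner A is `[CH2-:9]/[N+:4](C)=[CH:1]/C#N`, which bears C1, N4 and C9, and partner B is `[CH2:6]=[CH:2]COC`, which bears C2 and C6. In partner A the nitrogen N4 carries a methyl group and a formal positive charge. On one side of it sits C9, a bare methylene carbon drawn with a negative charge; on the other side sits C1, which bears a cyano group. In partner B, C6 is the terminal methylene end of the double bond, and C2 is the inner carbon, which bears the methoxymethyl group. C1-C6 forms and C9-C2 forms, so a five-membered ring closes. The product is `COC[C@H]1C[C@H](C#N)N(C)C1`.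

What would one say with the structures alone? The forecaster reasoned that the alkene carries only an ether-bearing alkyl group, so that neither partner would be strongly polarised toward the other. It thought that C6 was open to approach and that the cyano-bearing C1 was well suited to bond to it. C9 would have to reach the substituted inner carbon C2, which the forecaster judged harder to get at. It therefore expected C1-C6 to be the shorter and more advanced of the two contacts. For the climb, the forecaster pictured a stabilised partner A meeting an unactivated alkene, and it expected an added cost for ordering two molecules.

Now the exo saddle point itself. The optimised structure has lengths of 2.47 Å for C1-C6 and 2.36 Å for C9-C2 at the transition state. For the contact at the cyano-bearing carbon, the forecast of 2.25 Å for C1-C6 came out 0.22 Å too short. The forecast of 2.35 Å for C9-C2 came out 0.01 Å too short, which counts as a hit.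

Lengths are one gauge, bond orders another. A word on definitions: the charges are IAO charges and the bond orders are of Wiberg's kind, in the IAO basis, at B3LYP-D3(BJ)/def2-SVP. By that gauge, the bond order of C1-C6 at the transition state, 0.25, and that of C9-C2, 0.28, are about the same. On the matter of which contact has come further, the blind forecast that C1-C6 would be further along than C9-C2 at the transition state does not hold: C9-C2 and C1-C6 are about equally far along at the transition state. Where between the two ends does this point lie? This is an early transition state, and the path runs in one stage.

Only now the energies, with the convention said once: what follows is free energy (low modes after Grimme, 1 atm) at M06-2X/def2-TZVP on geometries from B3LYP-D3(BJ)/def2-SVP in the gas phase wherever nothing else is named, with each barrier counted from the complex of the two partners. The calculation finds a barrier in free energy (low modes after Grimme, 1 atm) above the complex of the two partners at M06-2X/def2-TZVP//B3LYP-D3(BJ)/def2-SVP in the gas phase that comes to 9.1 kcal/mol. Set against that number, the blind forecast of 21.5 kcal/mol for the barrier in free energy (low modes after Grimme, 1 atm) above the complex of the two partners at M06-2X/def2-TZVP//B3LYP-D3(BJ)/def2-SVP in the gas phase came out 12.4 kcal/mol too high. And where does the step end? The ring stands at a reaction energy in free energy (low modes after Grimme, 1 atm) between the minima at the two ends of the path at M06-2X/def2-TZVP//B3LYP-D3(BJ)/def2-SVP in the gas phase that comes to -45.1 kcal/mol.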